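`FC(F)[N+:4]([BH3-:6])=[CH2:3]`

Three groups sit on N4 in the reaction drawn as `FC(F)[N+:4]([BH3-:6])=[CH2:3]>>FC(F)[N:4]([BH2:6])[CH3:3]`: a difluoromethyl group, a boron B6 carrying three hydrogens, and a methylene carbon C3 joined by a double bond. As drawn, from left to right, this step is a hydride shift from boron to carbon in the Lewis adduct of a borane and an imine. The step starts from the Lewis adduct of the borane and the imine, and the B-N bond stays; the saddle point and the path are computed here for that adduct alone, in the gas phase. In the reactant `[BH3-:6][N+:4](=[CH2:3])C(F)F`, N4 carries a formal positive charge and B6 a formal negative charge. C3 bears two hydrogens and is bonded to N4 alone among the heavy atoms. H6 is one of the three hydrogens on B6, and it is the atom that changes partners. The B6-H6 bond breaks, the H6-C3 bond forms, and C3-N4 drops to a single bond. New in the product `[BH2:6][N:4]([CH3:3])C(F)F` is the methyl group at C3, made of C3, its two hydrogens and H6; N4 and B6 now bear no formal charge, and B6 has two hydrogens. On geometries from B3LYP-D3(BJ)/def2-SVP throughout: electronic energies in the gas phase, with barriers from the reactant at its lowest located minimum. Between M06-2X/def2-TZVP and ωB97M-V/def2-TZVP this step's barrier moves by -0.9 kcal/mol: from 24.0 kcal/mol to 23.1 kcal/mol. In its class 108 steps are computed alike, median move -0.5 kcal/mol; between -0.9 kcal/mol and +0.3 kcal/mol fall eight of ten moves: this step lies at the lower edge of that span. In the median the class hardly moves, by -0.5 kcal/mol: what matters is the allowance; for a next step of this class computed alike, add the class's median to its barrier at M06-2X/def2-TZVP and allow 0.8 kcal/mol either way for the barrier at ωB97M-V/def2-TZVP: eight of ten or more of the counted steps lay inside. With nothing added this step's barriers at M06-2X/def2-TZVP and at ωB97M-V/def2-TZVP lie 0.9 kcal/mol apart; adding the median gives 23.5 kcal/mol and leaves 0.4 kcal/mol: within the allowance. The 108 steps counted include this step.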